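`Br[C:2]([CH:8]=[CH2:5])=[CH2:4].C1CC1[CH:7]=[O:3]>>Br[C:2]1=[CH:8][CH2:5][C@H:7](C2CC2)[O:3][CH2:4]1`

`Br[C:2]([CH:8]=[CH2:5])=[CH2:4].CC(C)[CH:7]=[O:3]>>CC(C)[C@@H:7]1[CH2:5][CH:8]=[C:2](Br)[CH2:4][O:3]1`

Each of the two reactions drawn here, read from left to right, is a hetero-Diels-Alder reaction of a diene with a heterodienophile.

The diene is the same in the cyclopropyl member and the isopropyl member: a chain of four carbons, C4, C2, C8 and C5, with double bonds C2-C4 and C5-C8 and a bromine atom on C2. The partner is an aldehyde in each case, with C7 double-bonded to O3 and carrying one hydrogen: cyclopropanecarbaldehyde in the cyclopropyl member, isobutyraldehyde in the isopropyl member. The same two bonds form in both reactions: C5-C7 joins one end of the diene to the carbonyl carbon, and C4-O3 joins the other end to the carbonyl oxygen. C2-C4, C5-C8 and C7-O3 each drop to a single bond, and C8-C2 rises to a double bond. The one group that differs stands on C7. C7 is an atom of the new C5-C7 bond, so the group sits directly on an atom that gains a bond. Each product is a ring of six atoms, running C2, C8, C5, C7, O3, C4, with bromine on C2. The cyclopropyl group or the isopropyl group stays on C7 in the product.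

For either member a barrier is the height above the separated molecules; a gap is called only where it is larger than 1.0 kcal/mol; the numbers compared are electronic energies at B3LYP-D3(BJ)/def2-SVP; each structure is the one optimised in the gas phase, with the solvent model added by a single-point calculation. The cyclopropyl member comes to a barrier of 24.4 kcal/mol in the gas phase, the isopropyl member to one of 21.8 kcal/mol, a gap of 2.6 kcal/mol with the isopropyl member as the lower. In a conductor-like polarizable continuum model of acetonitrile, the cyclopropyl member has a barrier of 25.5 kcal/mol and the isopropyl member one of 23.3 kcal/mol, a gap of 2.2 kcal/mol with the isopropyl member as the lower. With the change of medium the cyclopropyl member's barrier moves by +1.1 kcal/mol and the isopropyl member's by +1.5 kcal/mol; with its sign, as the isopropyl member's barrier less the cyclopropyl member's, the gap reads -2.6 kcal/mol and then -2.2 kcal/mol: a move of 0.4 kcal/mol. Across 501 counted pairs of 513 reactions in this class, by size, the median move is 0.9 kcal/mol for a barrier and 0.6 kcal/mol for a gap, and eight gaps of ten move by 1.3 kcal/mol or less; the order that is called in the gas phase, in 350 pairs, stands in the conductor-like model of acetonitrile in 322, is turned round in none and is too close to call in 28; this pair is among those counted. Turning to a further pair of the class, the gap in the conductor-like model of acetonitrile is estimated as the gap in the gas phase, plus or minus 1.3 kcal/mol in eight cases of ten; against a gap's 0.6 kcal/mol, a barrier's own median move is 0.9 kcal/mol: more, but not twice as much; how true the continuum model is lies outside these numbers. For this pair the gap's move is 0.4 kcal/mol: within the 1.3 kcal/mol that covers eight cases of ten; the pair's order holds: the isopropyl member has the lower barrier in the gas phase and in the conductor-like model of acetonitrile.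

How often such an estimate holds was counted on some computed cases of the class; for further cases it may hold less often.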